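What comes to mind on seeing `c12c[c:2]([cH:8][cH:6]c1N(C)C(=O)OC2(CC)CC)Nc1cc(C#N)cc(c1)F.[CH3:5]>>c1(cc(cc(c1)C#N)F)N[C:2]1C=C2C(CC)(CC)OC(N(C)C2=[CH:6][C@H:8]1[CH3:5])=O`? The forecaster thought of a small, reactive radical meeting a ring. In kind, the step is an attack of a small carbon radical at a ring carbon of a six-membered aromatic ring. What can be read off the drawing before any reasoning begins? In the substrate, C8 carries one hydrogen and lies between C2 and C6, and C2 carries the nitrogen of the amine that joins the two ring systems. One bond forms, C8-C5, and in the product C8 holds both C5 and its hydrogen.

How high should the barrier be? The forecaster reasoned from the addition of the same radical to plain benzene. Attack at C8 should put spin on C2, on C6 and on the ring carbon para to C8. The spin on C2 should gain from the lone pair of the neighbouring nitrogen, and the forecaster thought the cyanofluorophenyl ring could spread it further. The forecaster concluded that the barrier should lie slightly below the one for benzene.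

What should the transition state look like? The forecaster expected the new carbon-carbon bond to repay what the ring gives up, and it reasoned that the step should be clearly exothermic. Such a step should have an early transition state, with the forming bond C8-C5 still long.

A sceptic asks next what exactly is being counted. Counting starts at the isolated molecules, in gas-phase electronic energy. The source of energies and coordinates is OrbMol v2, a neural network potential.

So how high is the climb? The calculation yields a barrier that comes to 6.9 kcal/mol. The blind guess of 6.5 kcal/mol for the barrier ended up 0.4 kcal/mol too low. And what separates the two sides in energy? The step comes with a -18.5 kcal/mol reaction energy between the separate, relaxed molecules of both sides. The path began from one starting conformer.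

That leaves the geometry, and three bonds have to be inspected: the two ring bonds at the attacked carbon and the new one. The computed structures show C8-C2 of length 1.39 Å at the reactant end of the path, a C8-C2 distance of 1.42 Å at the saddle and a C8-C2 distance of 1.50 Å at the path's product end. On the other side of C8, the ring has C6-C8 measuring 1.39 Å in the path's first minimum, a C6-C8 distance of 1.41 Å at the saddle point and a C6-C8 distance of 1.50 Å at the path's end.

And the new bond itself? The calculation gives C8-C5 measuring 1.54 Å at the product end of the path and a C8-C5 distance of 2.19 Å at the saddle. The forecast of 2.30 Å for C8-C5 turned out 0.11 Å too long. The potential was fitted to ωB97M-V/def2-TZVPD. To match DFT on like steps, the energy of the separated reactants was raised by four tenths of a kcal/mol.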